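`COC(=O)C1(C)CC[C:7](=[O+:9][O-:4])[CH2:5]C1`

H5-O4 has to form and H5-C5 has to break in `COC(=O)C1(C)CC[C:7](=[O+:9][O-:4])[CH2:5]C1>>COC(=O)[C@@]1(C)CC[C:7]([O:9][OH:4])=[CH:5]C1`. As drawn, from left to right, this step is a 1,4-shift of a hydrogen from the syn alkyl group of a carbonyl oxide to its end oxygen. The reactant is a saturated ring of six carbons carrying a carbonyl oxide on ring carbon C7: C7 is double-bonded to O9, O9 is singly bonded to the end oxygen O4, and the drawing puts a formal plus on O9 and a formal minus on O4. C5 is a ring methylene directly bonded to C7, and H5 is one of its two hydrogens. The ring carbon opposite C7 bears a methyl group and a methyl ester group. In the step, C5-C7 rises to a double bond and C7-O9 drops to a single bond. The product has no formal charges. C5 now bears one hydrogen, C7 bears O9 as a singly bonded oxygen, and the end oxygen O4 carries the former H5. The two barriers are taken from the reactant at its lowest located minimum; one level serves throughout, B3LYP-D3(BJ)/def2-SVP in the gas phase, for geometries and harmonic frequencies too; in this class one molecule passes through the saddle point. Zero-point energy is what a molecule's vibrations keep at absolute zero; a barrier takes in its change from starting point to saddle point. The correction of -2.7 kcal/mol carries this step's electronic barrier, 15.1 kcal/mol, to the barrier with zero-point energy, 12.4 kcal/mol. With 63 of the class's steps counted the median correction is -2.7 kcal/mol; four in five range from -3.1 kcal/mol to -2.4 kcal/mol; the step told here lies inside that range. An estimate for a further step of the class: its electronic barrier with 2.7 kcal/mol taken off, give or take 0.4 kcal/mol; at least four counted steps in five bear that out. Applied here the rule yields 12.4 kcal/mol, the calculation 12.4 kcal/mol; that leaves 0.0 kcal/mol, which is inside the margin.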